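We have this step on the board: `O=[C:8]=[C:2](F)F.CC[C:7]#[C:9]C1CC1>>CC[C:7]1=[C:9](C2CC2)[C:8](=O)[C:2]1(F)F`. Partner A is `O=[C:8]=[C:2](F)F`, which bears C2 and C8, and partner B is `CC[C:7]#[C:9]C1CC1`, which bears C7 and C9. Let us begin with their frontier orbitals. The calculation places the HOMO of partner A at -6.6 eV at B3LYP-D3(BJ)/def2-SVP and the LUMO of partner A at -2.8 eV at B3LYP-D3(BJ)/def2-SVP. Beside them stand the HOMO of partner B at -6.4 eV at B3LYP-D3(BJ)/def2-SVP and the LUMO of partner B at 1.0 eV at B3LYP-D3(BJ)/def2-SVP. Two pairings of a filled orbital with an empty one are open across the two molecules, and which of them has the narrower gap? The gap from the HOMO of partner A to the LUMO of partner B at B3LYP-D3(BJ)/def2-SVP, 7.6 eV, is larger than the gap from the HOMO of partner B to the LUMO of partner A at B3LYP-D3(BJ)/def2-SVP, 3.6 eV.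

Now the atoms themselves. C2 carries two fluorine atoms and is double-bonded to C8, and C8 carries the oxygen. C7 carries the ethyl group and C9 the cyclopropyl ring, with a triple bond between them. The step drawn here, read from left to right, is a [2+2] cycloaddition of a ketene with an alkyne to a cyclobutenone. Two bonds form, C2-C7 and C8-C9. The product holds a four-membered ring. C2-C8 drops to a single bond, and C9-C7 ends as a double bond. The oxygen stays on C8 and the two fluorine atoms stay on C2.

The questions on the board are these. Do C2-C7 and C8-C9 form in one movement, and in what sequence? Where between the two ends does the saddle point lie? Which partner gives electrons on the way there?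

We take the geometry of the saddle point, which has C2-C7 at 2.72 Å and C8-C9 at 1.87 Å at the transition state. At the other end of the path we find a C2-C7 distance of 1.52 Å at the product end of the path and a C8-C9 distance of 1.50 Å. To follow each bond along the way we need a measure. The charges are IAO charges and the bond orders are of Wiberg's kind, in the IAO basis, at B3LYP-D3(BJ)/def2-SVP. On that measure, C2-C7 stands at 9% of its change in bond order at the transition state, and C8-C9 stands at 38% of its change in bond order. Along the path C8-C9 changes before C2-C7. Along the path the bonds change in one stage, and this is an early transition state. Which way has charge travelled by this point? Partner B has given up 0.30 e of charge at the transition state, and partner A has taken up 0.30 e of charge at the transition state.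

Now the height of the climb. Unless something else is named, barriers are counted from the complex of the two partners and given in electronic energy, in the gas phase, at PBE0-D3(BJ)/def2-SVP//B3LYP-D3(BJ)/def2-SVP. In the calculation, level after level on the same structures (the saddle point and the minima on both sides, from B3LYP-D3(BJ)/def2-SVP), the barrier in electronic energy above the complex of the two partners in the gas phase reads 5.7 kcal/mol at B3LYP-D3(BJ)/def2-SVP, 5.1 kcal/mol at B3LYP-D3(BJ)/def2-TZVP, 6.7 kcal/mol at M06-2X/6-31G(d), 6.9 kcal/mol at ωB97M-V/def2-TZVP and 2.5 kcal/mol at PBE0-D3(BJ)/def2-SVP. And with a continuum around the complex? The barrier, counted from the complex of the two partners, falls by 3.5 kcal/mol on the way from the gas phase into the SMD (solvation model based on density) continuum model of acetonitrile, at B3LYP-D3(BJ)/def2-SVP, in electronic energy. Where does the step end? The calculation closes the path with a -78.9 kcal/mol reaction energy in electronic energy between the minima at the two ends of the path at PBE0-D3(BJ)/def2-SVP//B3LYP-D3(BJ)/def2-SVP in the gas phase. This step's reaction energy is better taken from ωB97M-V/def2-TZVP, which on the same geometries gives -71.7 kcal/mol.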